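`O=C(C(F)(F)F)[C@@H:6]1[CH2:8][C@@H:5]2[CH:3]=[CH:11][C@H:10]1[CH:1]=[CH:4]2`

Look for C5-C8 and C10-C6 in the reaction as drawn: `O=C(C(F)(F)F)[C@@H:6]1[CH2:8][C@@H:5]2[CH:3]=[CH:11][C@H:10]1[CH:1]=[CH:4]2>>O=C(C(F)(F)F)[CH:6]=[CH2:8].[cH:5]1[cH:3][cH:11][cH:10][cH:1][cH:4]1`. The step drawn here, read from left to right, is a retro-Diels-Alder loss of an alkene from a bicyclooctadiene to an arene. What stands on each side? On the left you have one molecule, `O=C([C@@H:6]1[CH2:8][C@H:5]2[CH:4]=[CH:1][C@@H:10]1[CH:11]=[CH:3]2)C(F)(F)F`, a bicycle of eight ring carbons with C5 and C10 as its bridgeheads. Three bridges join those two atoms: C3 and C11 with a double bond between them, C4 and C1 with another double bond, and the saturated pair C8 and C6. On the right you have two molecules: `[CH2:8]=[CH:6]C(=O)C(F)(F)F`, the alkene, and `[cH:5]1[cH:3][cH:11][cH:10][cH:1][cH:4]1`, benzene. Which bonds are gone? C5-C8 breaks and C10-C6 breaks; these two tie the saturated pair to the bridgeheads. Which are new? The drawing has no new connection between atoms that were apart on the left, but C6-C8 rises to a double bond. In the ring of C5, C3, C11, C10, C1 and C4, the bonds C5-C3, C5-C4, C11-C10 and C10-C1, each single on the left, gain double-bond character, and C3-C11 and C1-C4, each double on the left, become ring bonds of benzene. What sits at the reacting atoms? C6 carries a trifluoroacetyl group and one hydrogen, C8 is a methylene end, and C5 and C10 carry one hydrogen each. You can count three stereocentres in the reactant, C5, C6 and C10, and none in either product. Throughout this class one molecule becomes two; both reaction energies are taken between the separate, relaxed molecules of the two sides, the reactant side's energy being taken off the product side's; geometries, harmonic frequencies and energies are all computed at B3LYP-D3(BJ)/def2-SVP in the gas phase; free energies are for ideal gases at 298.15 K, each species at 1 atm. In electronic energy the reaction energy is -5.1 kcal/mol, in free energy -21.3 kcal/mol: this step's correction comes to -16.2 kcal/mol. The entropy term alone comes to -13.8 kcal/mol: two molecules move and turn freely where one did, and what was vibration is now free motion; zero-point energy and thermal enthalpy make up the other -2.4 kcal/mol of the correction. Over 8,144 computed steps of every class in which one molecule becomes two (up to 24 non-hydrogen atoms), the correction has a median of -15.1 kcal/mol, and four in five lie between -17.1 kcal/mol and -13.3 kcal/mol; for a step whose class is not counted, that gives: electronic reaction energy less 15.1 kcal/mol, margin 2.0 kcal/mol. The margin is too narrow for some kinds of splitting, though, which take off about 18 kcal/mol. In this one class 149 steps are counted: median correction -16.5 kcal/mol, four fifths of them between -17.0 kcal/mol and -15.8 kcal/mol; this step lies inside that range. With the class known, take 16.5 kcal/mol off a further step's electronic reaction energy to get the one in free energy, with a margin of 0.7 kcal/mol (how far that range reaches from its median); what the margin covers is the correction's spread, not the error of a reaction energy. On this step, by the count of molecules alone, -5.1 kcal/mol less 15.1 kcal/mol gives -20.2 kcal/mol, 1.1 kcal/mol from the computed -21.3 kcal/mol: inside the count's margin of 2.0 kcal/mol. By the class's median, -5.1 kcal/mol less 16.5 kcal/mol, the estimate for this step is -21.6 kcal/mol: a gap of 0.3 kcal/mol to the computed -21.3 kcal/mol, inside the class's margin of 0.7 kcal/mol; on this step the class's rule is the closer of the two.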